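In `C/[N:9]=[C:2](\c1ccoc1)[O:6][C:4](C)=O` the reacting atoms form the chain N9, C2, O6, C4. N9 bears a methyl group and is drawn with a double bond to C2. C2 also bears a furan ring, a five-membered ring of four carbons and one oxygen, joined through a ring carbon that has no bond to the ring oxygen. O6 links C2 to C4, and C4 is the carbonyl carbon of an acetyl group, bearing a methyl group and a doubly bonded oxygen. Across the double bond between N9 and C2, the methyl group on N9 is drawn on the side of the furan ring, and O6 on the opposite side. The reaction as drawn is `C/[N:9]=[C:2](\c1ccoc1)[O:6][C:4](C)=O>>C[N:9]([C:2](c1ccoc1)=[O:6])[C:4](C)=O`. The step drawn here, read from left to right, is a Mumm rearrangement. The two structures are neutral isomers: no atom enters or leaves, and no formal charge appears on either side. Four bonds change among the four labelled atoms. N9-C4 forms and O6-C4 breaks, while C2-O6 rises to a double bond and C2-N9 drops to a single bond. C4 retains its methyl group and its doubly bonded oxygen and exchanges one partner, O6 for N9. The furan ring and the methyl group on N9 stay as drawn in the reactant. New in `C[C:4](=O)[N:9](C)[C:2](=[O:6])c1ccoc1` is a nitrogen with three single bonds, to the methyl group, C2 and C4, which places two carbonyl groups on N9: C2 now bears O6 as its carbonyl oxygen, next to the furan ring, and C4 is the acetyl carbon. Electronic energies in the gas phase, barriers from the reactant at its lowest located minimum; both levels on geometries from B3LYP-D3(BJ)/def2-SVP. +0.4 kcal/mol: by so much this step's barrier moves from B3LYP-D3(BJ)/def2-SVP, 17.4 kcal/mol, to B3LYP-D3(BJ)/def2-TZVP, 17.8 kcal/mol. The class's own record, 110 steps computed alike: a median move of -0.1 kcal/mol, eight of ten from -0.6 kcal/mol to +0.5 kcal/mol: this step lies inside that span. The class's median move, -0.1 kcal/mol, is small: what counts on a next step of this class computed alike is the allowance: the barrier at B3LYP-D3(BJ)/def2-SVP with the median added came within 0.6 kcal/mol of the barrier at B3LYP-D3(BJ)/def2-TZVP in eight of ten or more of these steps. For this step the sum is 17.3 kcal/mol and the barrier at B3LYP-D3(BJ)/def2-TZVP 17.8 kcal/mol: 0.5 kcal/mol apart, within the allowance; taken as it is, the barrier at B3LYP-D3(BJ)/def2-SVP misses that at B3LYP-D3(BJ)/def2-TZVP by 0.4 kcal/mol; this step is one of the 110 steps counted.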